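Study notes, one step. Start at the reactant end, with every bond as drawn on the left and nothing joining the two molecules: `C1C[N+:6]([O-:5])=[CH:4]C1.COC(=O)CC[C:8]#[CH:1]>>COC(=O)CC[C:8]1=[CH:1][C@H:4]2CCC[N:6]2[O:5]1`

As drawn, from left to right, this step is a 1,3-dipolar cycloaddition of a nitrone to an alkyne.

Take the cyclic molecule on the left. Its five-membered ring holds N6, C4 and three methylene carbons. N6 bears the formal plus charge and carries O5, which bears the formal minus charge. N6 is double-bonded to C4, and C4 has one hydrogen. The other molecule is open-chained: C1 is the terminal alkyne carbon with one hydrogen, triple-bonded to C8, and C8 carries a two-carbon chain ending in the methyl ester group. None of the ester's bonds changes in the drawing.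

Now the right-hand side. C4 is joined to C1 and O5 is joined to C8, so two bonds form. The new ring has five atoms: C1, C8, O5, N6 and C4. It shares N6 and C4 with the old ring, which gives a fused bicyclic skeleton with C4 as its stereocentre. C4-N6 drops to a single bond. C1-C8 is drawn triple on the left and double on the right. O5 stays attached to N6, and the ester chain stays on C8. The atoms to watch are C4 and C1 on one side, O5 and C8 on the other.

Conventions for these notes: energies are given in electronic energy at B3LYP-D3(BJ)/def2-SVP in the gas phase and a barrier is counted from the complex of the two partners, unless something else is named. By bond order is meant the Wiberg bond order in the IAO basis, by charge the IAO charge.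

Where along the path does the transition state lie? The transition state comes at 39% of the stretch of the path in which the bonds change. In the computed path, C4-C1 and O5-C8 are the bonds to look at there: 39% of the way along the stretch of the path in which the bonds change, the electronic energy at B3LYP-D3(BJ)/def2-SVP in the gas phase lies 14.8 kcal/mol above the complex of the two partners; C4-C1 measures 2.13 Å (bond order 0.37), O5-C8 measures 2.16 Å (0.29).

How high is that saddle point? The calculation gives a 14.8 kcal/mol barrier at B3LYP-D3(BJ)/def2-SVP in the gas phase, in electronic energy, above the complex of the two partners. Right beside it stands a 17.9 kcal/mol barrier at ωB97M-V/def2-TZVP//B3LYP-D3(BJ)/def2-SVP in the gas phase, in electronic energy, above the complex of the two partners.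

Is this transition state early or late? Early or late is judged here by the bond orders: on average the two forming bonds have come 32% of their way at the transition state (early under 40%, late over 60%), which makes it early; the place on the way, in per cent of the stretch, is a second measure. The path runs in one stage.

Then back to C4-C1 and O5-C8: 75% of the way along the stretch of the path in which the bonds change, the electronic energy at B3LYP-D3(BJ)/def2-SVP in the gas phase lies 8.7 kcal/mol below the complex of the two partners; C4-C1 measures 1.70 Å (bond order 0.86), O5-C8 measures 1.75 Å (0.74).

The path goes on beyond the point at 75% of that stretch: the energy there is still 33.5 kcal/mol above the minimum at the product end of the path. For the whole step, the calculation finds a reaction energy of -42.2 kcal/mol at B3LYP-D3(BJ)/def2-SVP in the gas phase, in electronic energy, between the minima at the two ends of the path.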